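`C[C@@H:1]1[CH:8]=[C:3](C(F)(F)F)[CH2:5][C:9]1=[O:7]>>C/[CH:1]=[CH:8]/[C:3](C(F)(F)F)=[CH2:5].[C-:9]#[O+:7]`

`C[C@@H:1]1[CH:8]=[C:3](Cl)[CH2:5][C:9]1=[O:7]>>C/[CH:1]=[CH:8]/[C:3](Cl)=[CH2:5].[C-:9]#[O+:7]`

The two reactions shown share their class: either one, taken from left to right as drawn, is a cheletropic loss of carbon monoxide from a cyclic ketone to a diene.

In the trifluoromethyl member and the chloro member alike, the left-hand side is a single molecule, a five-membered cyclic ketone with a methyl group on the ring and one double bond in the ring. The right-hand side of each is two molecules: an open-chain diene and carbon monoxide. The ketone carbon C9 is held in the ring by its bonds to C1 and C5, and C1-C9 and C5-C9 both break. C9 and O7 then stand apart from the chain as carbon monoxide, and C9-O7 rises to a triple bond. The right-hand side has two double bonds that the left-hand side lacks: C1-C8 rises to a double bond, and so does C3-C5, which makes C5 a methylene end. The ring double bond is gone, as C8-C3 drops to a single bond. The one group that is changed is the trifluoromethyl group of the trifluoromethyl member, which is a chlorine atom in the chloro member. On both sides it sits on C3, an atom whose bonds change, and C3 stands next to C5 and C8.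

Structures are not part of the comparison: reactants and products are those of B3LYP-D3(BJ)/def2-SVP, and so are the harmonic frequencies; neither the level nor the medium changes: each number is a reaction energy at B3LYP-D3(BJ)/def2-SVP in the gas phase; one definition serves both members: right-hand side less left-hand side, taken between the separate, relaxed molecules of the two sides; a difference of 1.0 kcal/mol or less is too close to call; above that, the lower reaction energy is the more negative or less positive one; free energy is meant at 298.15 K, with each molecule as an ideal gas at 1 atm; where one molecule becomes two, vibration is traded for the free motion of a further molecule, and the entropy so gained puts the reaction energy in free energy below the electronic one.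

In electronic energy the trifluoromethyl member shows a reaction energy of 28.5 kcal/mol, the chloro member one of 26.3 kcal/mol, so that the chloro member lies 2.2 kcal/mol lower.

In free energy the reaction energy of the trifluoromethyl member is 13.8 kcal/mol and that of the chloro member 11.2 kcal/mol; the two differ by 2.6 kcal/mol, with the chloro member the lower.

On paper, the chloro member's reaction forwards and the trifluoromethyl member's backwards add up to an exchange, whose energy is the chloro member's reaction energy less the trifluoromethyl member's.

On going from electronic energy to free energy the reaction energy of the trifluoromethyl member shifts by -14.7 kcal/mol, the one of the chloro member by -15.1 kcal/mol; with its sign, the difference is -2.2 kcal/mol before and -2.6 kcal/mol after the change, 0.4 kcal/mol apart.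

In this class, where 320 pairs of 264 reactions are counted, the median sizes are 14.8 kcal/mol for the shift of a reaction energy and 0.3 kcal/mol for the change of a difference; in eight pairs out of ten the change stays at 0.7 kcal/mol or less; 192 pairs can be ranked in electronic energy, and in free energy the ranking is unchanged in 163, reversed in none and lost, as too close, in 29; this pair was itself counted.

If a further pair from the class is to be judged, the difference in electronic energy serves as the estimate in free energy, to within 0.7 kcal/mol eight times out of ten; the ranking is kept in 163 of 192 ranked pairs; single reaction energies are shifted at least twice as much, 14.8 kcal/mol against 0.3 kcal/mol in the median; what is measured is the change of the kind of energy, not the error of the harmonic treatment.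

This pair's own difference changes by 0.4 kcal/mol between the two settings, within the rule's 0.7 kcal/mol; and the chloro member keeps the lower reaction energy from electronic energy to free energy.

How often such an estimate holds was counted on some computed cases of the class; for further cases it may hold less often.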